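`C[CH:6]([CH:5]=O)[CH3:3]`

Which bonds have to be made and broken, and which one changes its order? Look at C5-H3, C3-H3, C6-C5 and C3-C6 on the named atoms of `C[CH:6]([CH:5]=O)[CH3:3]>>C[CH:6]=[CH2:3].O=[CH2:5]`. A carbon-hydrogen bond forms, a carbon-carbon bond breaks, a carbon-hydrogen bond breaks and a carbon-carbon single bond becomes a double bond: this pattern the step shares with the other members of its class, steps that start from one molecule, all from two public data sets, all recomputed at one level. Membership goes by the changing bonds and by which of them share an atom, not by what else the molecule bears; the largest member has 10 non-hydrogen atoms.

What is the reactant? It is isobutyraldehyde, `C[CH:6]([CH3:3])[CH:5]=O`. Take C6: it bears one hydrogen and a methyl group, and it is bonded to two further carbons that matter here. One is C3, a methyl carbon holding H3 and two other hydrogens. The other is C5, the aldehyde carbon, with a hydrogen of its own and a double bond to oxygen. You can trace the reacting atoms in the drawing as a chain: C5, C6, C3, with H3 on the C3 end. Where does the molecule come apart? C6-C5 breaks. C3-H3 breaks as well, and C5-H3 forms. At the saddle point the reacting atoms C3, C6, C5 and H3 form a ring of four atoms. And what comes out? You get propene, `[CH2:3]=[CH:6]C`, and formaldehyde, `[CH2:5]=O`: C3-C6 rises to a double bond, and C5 now bears the former H3 beside its own hydrogen.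

The two barriers are taken from the minimum at the reactant end of the path; one level serves throughout, B3LYP-D3(BJ)/def2-SVP in the gas phase, for geometries and harmonic frequencies too; in this class one molecule passes through the saddle point. A barrier with zero-point energy is the electronic barrier plus the change in the energy that vibrations retain at absolute zero. This step's barrier goes from 79.5 kcal/mol in electronic energy to 76.2 kcal/mol with zero-point energy: by -3.3 kcal/mol. 270 of this class's steps give a median correction of -3.7 kcal/mol; their middle four fifths span -5.7 kcal/mol to -2.9 kcal/mol; the step told here lies inside that range. On a further step of the class take 3.7 kcal/mol off the electronic barrier and keep a margin of 2.0 kcal/mol: that held in at least four of five counted steps. Applied here the rule yields 75.8 kcal/mol, the calculation 76.2 kcal/mol; that leaves 0.4 kcal/mol, which is inside the margin.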